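The first reaction is drawn as `O[CH:11]=[O:2].[OH:12][N:1]1[NH:5][CH2:4]1>>O[CH:11]([OH:2])[CH2:4][NH:5][N:1]=[O:12]`, and the second reaction as `[CH2:3]=[CH2:8].[H]/N=C\[C:15](=N/[H])[NH:6]C>>[H]/N=C\[C:15](=N/[H])[CH2:3][CH2:8][NH:6]C`. Both can be read atom by atom, from what goes in to what stands at the end.

The first reaction starts from formic acid and a small ring compound. The acid has its carbonyl group at C11 and O2, and C11 also bears a hydroxyl group and a hydrogen. The ring compound is a diaziridine: N1, N5 and C4 form a three-membered ring. A hydroxyl group made of O12 and H12 sits on N1, N5 carries a hydrogen, and C4 is a methylene carbon. Hydrogens therefore sit on C11, on the hydroxyl oxygen of the acid, on O12, on N5 and on C4. Four bonds form or break. C11-C4 forms between the carbonyl carbon of the acid and the methylene carbon of the ring. C4-N1 breaks, and the ring opens there. O12-H12 breaks and O2-H12 forms: H12 leaves the oxygen on N1 and ends on the carbonyl oxygen. C11-O2 drops to a single bond, and N1-O12 rises to a double bond. At the transition state six of the seven named atoms form a ring, namely C11, O2, H12, O12, N1 and C4, and N5 stands outside it. What is there at the end that was not there at the start is an open chain. O12 and N1 make up a nitroso group on N5, N5 is joined to C4, and C4 is joined to C11, which now carries two hydroxyl groups. The diaziridine ring is gone, and the carbonyl group of the acid with it.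

All barriers here stand at ωB97M-V/def2-TZVP on geometries from B3LYP-D3(BJ)/def2-SVP in the gas phase; each barrier is counted from the separated molecules. A frequency calculation at B3LYP-D3(BJ)/def2-SVP gives the zero-point and thermal terms; the temperature is 298.15 K. From electronic energy to free energy, the first reaction's barrier in kcal/mol reads 50.9 (electronic energy), 49.4 (zero-point energy added), 48.6 (enthalpy), 61.4 (free energy, harmonic, 1 atm), 59.5 (free energy, low modes after Grimme, 1 M).

The second reaction starts from ethylene, whose two carbons C3 and C8 are joined by a double bond, and an open-chain molecule built around C15. C15 carries an imine group, a neighbouring carbon that bears a second imine group, and N6, which holds a hydrogen and a methyl group. Neither molecule has a ring as drawn. Hydrogens sit on the carbons of ethylene, on both imine nitrogens, on the neighbouring carbon, on N6 and on the methyl group. N6-C15 breaks, C3-C15 forms and C8-N6 forms, while C8-C3 drops to a single bond. The reacting atoms C3, C8, N6 and C15 form a ring of four atoms at the transition state. The carbons of ethylene end up between C15 and N6, in a chain that runs from C15 through C3 and C8 to N6. Both imine groups stay in place, and N6 keeps its hydrogen and its methyl group. What is new at the end is the two-carbon link; the double bond of ethylene is gone.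

For the second reaction, in kcal/mol: 55.6 in electronic energy, 57.7 with zero-point energy, 56.3 as an enthalpy, 69.6 as a free energy (harmonic, 1 atm), 67.7 as a free energy (low modes after Grimme, 1 M). At 298.15 K a move of the standard state from 1 atm to 1 M takes 1.9 kcal/mol (RT ln 24.46) off both free-energy barriers: two molecules become one saddle point in each reaction. What is left of the last step once the standard state is set aside, about +0.1 in the first reaction and about 0.0 kcal/mol in the second, is the low modes' treatment after Grimme.

The two drawings share some features. Each reaction builds a new carbon-carbon bond, breaks a carbon-nitrogen bond and ends in an open chain. Each also passes through a ring at its transition state, of six atoms in the first reaction and of four in the second. They part in much else. The first reaction opens a three-membered ring, turns a carbonyl group into a carbon with two hydroxyl groups and builds a nitroso group. The second reaction opens no ring, keeps its imine groups and turns a carbon-carbon double bond into a single bond. Oxygen stands in both starting molecules of the first reaction and nowhere in the second reaction. A hydrogen passes between two oxygens in the first reaction, and the hydrogens of the second reaction all stay where they are drawn. Set side by side, in the first reaction a hydrogen is among the atoms whose bonds form or break, in the second reaction none is; both start from two molecules and end as one; the two are paired because their electronic barriers lie within 5.0 kcal/mol, their heavy atoms within three, they share no molecule and are not of one class. In electronic energy the second reaction's barrier is the higher by 4.7 kcal/mol, in free energy (low modes after Grimme, 1 M) by 8.2 kcal/mol: the gap has grown by 3.5 kcal/mol. Step by step, the first reaction's barrier less the second's changes by -3.6 with zero-point energy, by +0.6 on the way to enthalpy, by -0.5 on the way to free energy and by 0.0 kcal/mol in the last step; a plus raises the first reaction's barrier against the second's. The largest of the four parts is that of zero-point energy; among pairs of this kind (a hydrogen at the changing bonds in one reaction alone; both from two molecules to one) chosen as this one is, computed alike, in which one step leads at all, it is that step in 57 of every 100; the parts of zero-point energy and of the step to enthalpy have opposite signs. With zero-point energy the first reaction's barrier changes by -1.5 and the second reaction's by +2.1 kcal/mol: the lower step is the first reaction's.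

O12-H12, the bond that breaks, sits in the hydroxyl group on N1 of the diaziridine. Before anything changes the first reaction has six bonds to hydrogen as drawn, the second eleven. The first reaction has six modes above 2,500 cm-1 in the two separate molecules and five at the saddle point; the second has eleven and eleven; in both the first count equals the number of bonds to hydrogen atoms; in the first reaction one bond to hydrogen breaks, O12-H12, and one such mode is missing at the saddle point; in the second reaction none breaks and none is missing. The first reaction's zero-point step has -5.3 from the modes above 2,500 cm-1 and +3.8 kcal/mol from all other modes together, the second's -0.3 and +2.4 kcal/mol: the part of the modes above 2,500 cm-1 is the lower in the first reaction. In this pair, as in 67 of 100 of its kind, the lower zero-point step is that of the reaction with a hydrogen among the atoms whose bonds form or break; here every pair of the kind is counted, whichever step leads, and only the two zero-point steps are compared. Stretches of bonds to hydrogen make up the modes above 2,500 cm-1; the first reaction's saddle point has one such stretch fewer than the two separate molecules, that of the bond to hydrogen that breaks, and that stretch's zero-point energy comes off the barrier; of the gap of 5.0 kcal/mol that the modes above 2,500 cm-1 put between the two zero-point steps, all other modes together close 1.4 kcal/mol again.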